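`[F:9][C:7][F:3].O=C(C(F)(F)F)[C:6]#[C:2]c1ccccc1`

Two fluorine atoms, F9 and F3, sit on the reacting carbon C7 of `[F:9][C:7][F:3]`, and these two atoms are all that C7 bears: the molecule is difluorocarbene, with a neutral divalent carbon. The partner, `O=C(C#Cc1ccccc1)C(F)(F)F`, is a ketone with a trifluoromethyl group on one side of its carbonyl carbon and an alkyne on the other. The step as drawn is `[F:9][C:7][F:3].O=C(C(F)(F)F)[C:6]#[C:2]c1ccccc1>>O=C(C(F)(F)F)[C:6]1=[C:2](c2ccccc2)[C@:7]1([F:9])[F:3]`. The step drawn here, read from left to right, is an addition of a singlet carbene to an alkyne (a cyclopropene forms). The triple bond of the alkyne lies between C6 and C2, and these two carbons bear different groups. C6 is joined to the carbonyl carbon of the trifluoroacetyl group, while C2 is joined directly to the phenyl ring. Each of these carbons has two neighbours in the alkyne, and each has a third in the product. Two bonds form, C7-C6 and C7-C2, and both start from the same carbon, C7. In the same step, C6-C2 drops to a double bond. The bonds of the carbonyl group, the trifluoromethyl group and the phenyl ring stay as drawn, and every atom of the two molecules ends up in the one product. New in that product is a three-membered ring of C7, C6 and C2, a cyclopropene with its double bond between C6 and C2. C7 is now a ring carbon with four single bonds, two of them to ring carbons and two to its fluorine atoms. Geometries from B3LYP-D3(BJ)/def2-SVP; on them electronic energies in the gas phase, barriers from the separated molecules. 10.2 kcal/mol at M06-2X/def2-TZVP, 11.2 kcal/mol at ωB97M-V/def2-TZVP: this step's barrier moves by +1.0 kcal/mol between the two. Its class, 46 steps computed alike, has a median of +1.6 kcal/mol for that change, with eight of ten from +1.0 kcal/mol to +1.9 kcal/mol: this step lies at the lower edge of that span. The barrier at M06-2X/def2-TZVP with the class's median added came within 0.6 kcal/mol of the barrier at ωB97M-V/def2-TZVP in eight of ten or more of these steps: allow for as much on a next step of the class. For this step the sum is 11.8 kcal/mol and the barrier at ωB97M-V/def2-TZVP 11.2 kcal/mol: 0.6 kcal/mol apart, within the allowance; taken as it is, the barrier at M06-2X/def2-TZVP misses that at ωB97M-V/def2-TZVP by 1.0 kcal/mol; this step is one of the 46 steps counted.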